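The ring of atoms in which the bonds change can be read from the reaction as drawn: `FC(F)(F)[C:8]([CH:4]=[CH2:5])=[CH2:2].N#C[C:7](C#N)=[CH2:6]>>N#C[C:7]1(C#N)[CH2:5][CH:4]=[C:8](C(F)(F)F)[CH2:2][CH2:6]1`. At the saddle point the reacting atoms form a ring of six atoms: C2, C8, C4, C5, C7 and C6. The step drawn here, read from left to right, is a Diels-Alder reaction. Two bonds form, C5-C7 and C2-C6. C4-C8 rises to a double bond. C5-C4 drops to a single bond, C8-C2 drops to a single bond, and C7-C6 drops to a single bond. The drawn product carries a ring of six carbon atoms, with the trifluoromethyl group on C8 and both cyano groups on C7.

The saddle point and the minima on both sides were optimised at B3LYP-D3(BJ)/def2-SVP; every other level discussed here is a single point on those geometries. A barrier quoted for this step is a barrier at some named level. How high does the saddle point stand at the level of the optimisation? What does each single point give? How far does each result lie from the value at the level of the optimisation?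

What follows is electronic energy at B3LYP-D3(BJ)/def2-SVP in the gas phase, with each barrier counted from the separated molecules, wherever nothing else is named. The starting figure for this saddle point is a barrier of 7.0 kcal/mol at B3LYP-D3(BJ)/def2-SVP in the gas phase, in electronic energy, above the separated molecules. A single point with the same basis set gives a barrier of 16.0 kcal/mol at B3LYP/def2-SVP//B3LYP-D3(BJ)/def2-SVP in the gas phase, in electronic energy, above the separated molecules. The next single point, with a new basis set, yields a barrier of 10.5 kcal/mol at B3LYP-D3(BJ)/def2-TZVP//B3LYP-D3(BJ)/def2-SVP in the gas phase, in electronic energy, above the separated molecules. A change of name brings a barrier of 7.5 kcal/mol at PBE0-D3(BJ)/def2-TZVP//B3LYP-D3(BJ)/def2-SVP in the gas phase, in electronic energy, above the separated molecules. Another single point arrives at a barrier of 10.6 kcal/mol at M06-2X/6-31G(d)//B3LYP-D3(BJ)/def2-SVP in the gas phase, in electronic energy, above the separated molecules. The series closes with a barrier of 10.9 kcal/mol at ωB97X-D/def2-SVP//B3LYP-D3(BJ)/def2-SVP in the gas phase, in electronic energy, above the separated molecules.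

Now the reaction energies, taken in the same order. The level of the optimisation has a reaction energy of -47.0 kcal/mol at B3LYP-D3(BJ)/def2-SVP in the gas phase, in electronic energy, between the separate, relaxed molecules of the two sides. Its neighbour in the series has a reaction energy of -38.8 kcal/mol at B3LYP/def2-SVP//B3LYP-D3(BJ)/def2-SVP in the gas phase, in electronic energy, between the separate, relaxed molecules of the two sides. The third entry is a reaction energy of -40.2 kcal/mol at B3LYP-D3(BJ)/def2-TZVP//B3LYP-D3(BJ)/def2-SVP in the gas phase, in electronic energy, between the separate, relaxed molecules of the two sides. The fourth is a reaction energy of -52.1 kcal/mol at PBE0-D3(BJ)/def2-TZVP//B3LYP-D3(BJ)/def2-SVP in the gas phase, in electronic energy, between the separate, relaxed molecules of the two sides. The calculation then gives a reaction energy of -52.7 kcal/mol at M06-2X/6-31G(d)//B3LYP-D3(BJ)/def2-SVP in the gas phase, in electronic energy, between the separate, relaxed molecules of the two sides. The final entry is a reaction energy of -55.3 kcal/mol at ωB97X-D/def2-SVP//B3LYP-D3(BJ)/def2-SVP in the gas phase, in electronic energy, between the separate, relaxed molecules of the two sides.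

What remains is the distance of each barrier from the value at the level of the optimisation, again in the same order. For the opening single point, going from B3LYP-D3(BJ)/def2-SVP to B3LYP/def2-SVP//B3LYP-D3(BJ)/def2-SVP, in electronic energy in the gas phase, raises the barrier, counted from the separated molecules, by 9.0 kcal/mol. For the second, going from B3LYP-D3(BJ)/def2-SVP to B3LYP-D3(BJ)/def2-TZVP//B3LYP-D3(BJ)/def2-SVP, in electronic energy in the gas phase, raises the barrier, counted from the separated molecules, by 3.5 kcal/mol. For the third, going from B3LYP-D3(BJ)/def2-SVP to PBE0-D3(BJ)/def2-TZVP//B3LYP-D3(BJ)/def2-SVP, in electronic energy in the gas phase, moves the barrier, counted from the separated molecules, by 0.5 kcal/mol: the two values count as about the same. For the fourth, going from B3LYP-D3(BJ)/def2-SVP to M06-2X/6-31G(d)//B3LYP-D3(BJ)/def2-SVP, in electronic energy in the gas phase, raises the barrier, counted from the separated molecules, by 3.6 kcal/mol. For the fifth, going from B3LYP-D3(BJ)/def2-SVP to ωB97X-D/def2-SVP//B3LYP-D3(BJ)/def2-SVP, in electronic energy in the gas phase, raises the barrier, counted from the separated molecules, by 3.9 kcal/mol.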